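Question: what barrier belongs to the step `[F:6][C:4][F:1].CC(C)(c1cccc([N+](=O)[O-])c1)[C:5]#[CH:7]>>CC(C)(c1cccc([N+](=O)[O-])c1)[C:5]1=[CH:7][C@@:4]1([F:6])[F:1]`, and what does it say for a next step of the same class?

Two bonds have to be made, C4-C7 and C4-C5, and none has to be broken outright. The atoms C7 and C5 stay bonded to each other, by a triple bond on the left of the arrow and a double bond on the right. As drawn, from left to right, this step is an addition of a singlet carbene to an alkyne (a cyclopropene forms).

The carbene carbon C4 bears F1 and F6 and nothing else: two single bonds, no hydrogen and no formal charge. The other molecule is a terminal alkyne. C7 is its end carbon and bears one hydrogen. C5 is its inner carbon and bears a quaternary carbon. That quaternary carbon carries two methyl groups and a phenyl ring, and the ring has a nitro group meta to the point of attachment. The nitro group is the one place in either molecule with formal charges, plus on nitrogen and minus on one oxygen. It lies on the ring, and neither C5 nor C7 is bonded to the ring directly. The two methyl groups, the ring and the nitro group are drawn alike on both sides of the arrow.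

New in the product is a three-membered ring of C4, C5 and C7. C4 now bears F1 and F6 and is bonded to both former alkyne carbons, while C7 keeps its hydrogen and C5 its quaternary carbon.

Electronic energies in the gas phase, barriers from the separated molecules; both levels on geometries from B3LYP-D3(BJ)/def2-SVP. -4.8 kcal/mol: by so much this step's barrier moves from B3LYP/def2-SVP, 8.6 kcal/mol, to B3LYP-D3(BJ)/def2-SVP, 3.8 kcal/mol. The 35 steps of its class computed alike show -4.8 kcal/mol in the median for that change, eight of ten between -5.2 kcal/mol and -4.3 kcal/mol: this step lies inside that span. In eight of ten or more of these steps the class's median, added to the barrier at B3LYP/def2-SVP, gave the barrier at B3LYP-D3(BJ)/def2-SVP to within 0.5 kcal/mol: on a next step of the class computed alike allow for that much. For this step too the sum came within the allowance: 3.8 kcal/mol, 0.0 kcal/mol from its barrier at B3LYP-D3(BJ)/def2-SVP; without the median added the miss is 4.8 kcal/mol; this step is one of the 35 steps counted.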